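What has to happen to the bonds in `CCC(=O)[N-:1][N+:7](C)=[CH2:8].N#CC[C:4]#[CH:2]>>CCC(=O)[N:1]1[N:7](C)[CH2:8][CH:2]=[C:4]1CC#N`?

Two bonds have to be made, C8-C2 and N1-C4, and none breaks outright. The step drawn here, read from left to right, is a 1,3-dipolar cycloaddition of an azomethine imine to an alkyne. Take the partners one at a time. The azomethine imine `[CH2:8]=[N+:7](C)[N-:1]C(=O)CC` is a chain of three atoms: N1, N7 and C8. N1 carries the formal negative charge and a propanoyl group, bound through its carbonyl carbon. N7 carries the formal positive charge and a methyl group, and a double bond joins it to C8, a methylene end. The alkyne `[CH:2]#[C:4]CC#N` has a triple bond between C2 and C4. C2 is the terminal carbon and bears one hydrogen; C4 bears a cyanomethyl group. C8 is the chain end that bonds to the terminal carbon C2, and N1 is the end that bonds to the substituted carbon C4. Alongside these new bonds, C8-N7 drops to a single bond and C2-C4 drops to a double bond. The product `CCC(=O)[N:1]1[C:4](CC#N)=[CH:2][CH2:8][N:7]1C` has a new five-membered ring of N1, N7, C8, C2 and C4, with no formal charge on either nitrogen and its one double bond between C2 and C4.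

The class here is one where two molecules meet at the saddle point; the barriers stand above the separated molecules, and B3LYP-D3(BJ)/def2-SVP supplied energies, geometries and harmonic frequencies, for ideal gases at 298.15 K, 1 atm each. A Gibbs free energy of activation adds to the electronic barrier the changes in zero-point energy, thermal enthalpy and, times minus the temperature, entropy. This step's barrier: 6.2 kcal/mol in electronic energy, 20.5 kcal/mol in free energy; the correction is +14.3 kcal/mol. At the saddle point the two partners travel and tumble as one body; the free motion that is lost shows in the entropy term, +13.7 kcal/mol by itself. 392 of this class's steps give a median correction of +13.9 kcal/mol; their middle four fifths span +12.7 kcal/mol to +15.4 kcal/mol; the step told here lies inside that range. With only the electronic barrier of a further step in hand: add 13.9 kcal/mol, keep 1.5 kcal/mol as margin; at least four of five counted steps lay inside. Here: 6.2 kcal/mol plus 13.9 kcal/mol makes 20.1 kcal/mol, against 20.5 kcal/mol computed: 0.4 kcal/mol apart, inside the margin.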